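What exactly changes between the two sides of this step, from the chlorine-bearing ring and the anhydride to the molecules on the right?

Look at the reacting atoms in `Cl[C:11]1=[CH:8][CH2:4][CH2:1][CH:2]=[CH:10]1.O=C1OC(=O)[CH:5]=[CH:7]1>>Cl[c:11]1[cH:8][cH:4][cH:1][cH:2][cH:10]1.O=C1OC(=O)[CH2:5][CH2:7]1`. On the left, C4 and C1 are adjacent ring carbons of a chlorocyclohexadiene, each a methylene carbon with two hydrogens, among them H4 on C4 and H1 on C1. C4 has the alkene carbon C8 as its other ring neighbour, C1 has the alkene carbon C2, and the chlorine stands on C11, the ring carbon bonded to C8. The partner on the left is maleic anhydride, a five-membered ring in which C5 and C7 are joined by a double bond; each of the two holds one hydrogen and a carbonyl group.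

As drawn, from left to right, this step is a transfer of two hydrogens from a dihydroarene to an alkene, drawn as one step.

On the right stand chlorobenzene and succinic anhydride. H4 passes from C4 to C7: H4-C4 breaks and H4-C7 forms. H1 passes from C1 to C5: C1-H1 breaks and H1-C5 forms. C5 and C7 now hold two hydrogens each, and C7-C5 drops to a single bond. C4 and C1 hold one hydrogen each, and C4-C1 gains double-bond character as a bond of the benzene ring.

Electronic energies in the gas phase are used throughout; both levels are run on one set of geometries, from B3LYP-D3(BJ)/def2-SVP; a reaction energy is the difference between the separate, relaxed molecules of the two sides. The reaction energy of this step is -38.5 kcal/mol at M06-2X/def2-TZVP, -38.0 kcal/mol at ωB97M-V/def2-TZVP; the shift is +0.5 kcal/mol. Within the class, over 42 counted steps, the shift has its median at +0.6 kcal/mol; +0.4 kcal/mol to +0.8 kcal/mol holds eight of ten; among those counted, this step lies inside that span. Given a further step of the class, add 0.6 kcal/mol to its reaction energy at M06-2X/def2-TZVP to estimate the one at ωB97M-V/def2-TZVP, with a margin of 0.2 kcal/mol, as far as that span reaches from the median; the margin is on the shift between the two levels alone, not on how accurate either level is. For this step the rule yields -38.5 kcal/mol plus 0.6 kcal/mol, that is -37.9 kcal/mol, where ωB97M-V/def2-TZVP gives -38.0 kcal/mol, 0.1 kcal/mol away, inside the margin.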